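`C=CC[N:2]=[N+:5]=[N-:6].FC(F)(F)OC[C:9]#[CH:4]>>C=CC[n:2]1[n:5][n:6][cH:4][c:9]1COC(F)(F)F`

`C=CC[N:2]=[N+:5]=[N-:6].FC(F)(F)C[C:9]#[CH:4]>>C=CC[n:2]1[n:5][n:6][cH:4][c:9]1CC(F)(F)F`

The two reactions shown share their class: either one, taken from left to right as drawn, is a 1,3-dipolar cycloaddition of an azide to an alkyne.

The single change between the two reactions lies in the alkyne: the trifluoromethoxy member has a trifluoromethoxy group where the trifluoromethyl member has a trifluoromethyl group. On the left-hand side of each reaction stand two molecules. One is allyl azide, whose nitrogen chain N2, N5, N6 is bonded through N2 to the allyl group. The other is a terminal alkyne with the triple bond C9-C4, in which C4 carries a hydrogen and C9 a methylene carbon. On the right-hand side of each reaction stands one molecule, a triazole. Its ring has five atoms. The right-hand side has two bonds that the left-hand side has not: N2-C9 and N6-C4 form, and they close the ring through N2, N5, N6, C4 and C9. No bond is lost as drawn: N5-N6 and C9-C4 stand on the right-hand side as ring bonds. On the left-hand side of either member, the changed group is bonded to the methylene carbon on C9, one carbon removed from that reacting atom. On the right-hand side, this methylene carbon stands on the ring atom C9, next to N2, which carries the allyl group, and the changed group again sits one carbon removed from C9.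

The four reaction energies are electronic energies, computed for the gas phase; either member's reaction energy is a difference between the separate, relaxed molecules of the two sides: right-hand side less left-hand side; lower means further towards the negative; at 1.0 kcal/mol or less apart, two reaction energies are too close to call; the four numbers rest on the structures optimised at B3LYP-D3(BJ)/def2-SVP.

The trifluoromethoxy member's reaction energy at B3LYP-D3(BJ)/def2-SVP amounts to -79.4 kcal/mol, the trifluoromethyl member's to -77.6 kcal/mol, so that the trifluoromethoxy member lies 1.8 kcal/mol lower.

The trifluoromethoxy member has a reaction energy of -78.4 kcal/mol at ωB97M-V/def2-TZVP, the trifluoromethyl member one of -76.4 kcal/mol, so that the trifluoromethoxy member lies 2.0 kcal/mol lower.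

The trifluoromethyl member's reaction energy less the trifluoromethoxy member's equals the energy of an exchange on paper, in which the trifluoromethyl member's reaction runs forwards and the trifluoromethoxy member's backwards.

On going from B3LYP-D3(BJ)/def2-SVP to ωB97M-V/def2-TZVP the reaction energy of the trifluoromethoxy member shifts by +1.0 kcal/mol, the one of the trifluoromethyl member by +1.2 kcal/mol; the difference was +1.8 kcal/mol and becomes +2.0 kcal/mol: a change of 0.2 kcal/mol.

The count for this class covers 420 pairs built from 327 reactions: by size, reaction energies shift by 0.6 kcal/mol in the median and differences change by 0.4 kcal/mol; eight in ten differences change by no more than 0.8 kcal/mol; a lower member can be named at B3LYP-D3(BJ)/def2-SVP in 264 pairs: at ωB97M-V/def2-TZVP the same member is lower in 237, the other in none, and the call is too close in 27; this pair is part of that count.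

Looking ahead to the next pair of this class, take the difference at ωB97M-V/def2-TZVP to be its value at B3LYP-D3(BJ)/def2-SVP: within 0.8 kcal/mol of that value eight times out of ten; the lower member stays the lower in 237 of 264 pairs that can be ranked; one reaction energy alone shifts by 0.6 kcal/mol in the median, more than the 0.4 kcal/mol of a difference but short of double; agreement between the two settings is counted; the accuracy of either level is a separate matter.

The rule, applied to this pair, misses by 0.2 kcal/mol, within the 0.8 kcal/mol allowed; and the trifluoromethoxy member keeps the lower reaction energy from B3LYP-D3(BJ)/def2-SVP to ωB97M-V/def2-TZVP.

How often such an estimate holds was counted on some computed cases of the class; for further cases it may hold less often.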